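Start at the reactant end of the path, where every bond still stands as drawn on the left of this scheme: `CC(C)C(=O)[CH:7]=[CH2:1].C[C:8](=[O:4])[O:6][OH:5]>>CC(C)C(=O)[C@@H:7]1[CH2:1][O:5]1.C[C:8]([OH:4])=[O:6]`. The step drawn here, read from left to right, is an epoxidation of an alkene by a peracid (the Prilezhaev reaction).

The left side holds two molecules. One is isopropyl vinyl ketone, `[CH2:1]=[CH:7]C(=O)C(C)C`. Its alkene is the pair C1 and C7, joined by a double bond. C1 is the terminal carbon and carries two hydrogens. C7 carries one hydrogen and the carbonyl carbon of the ketone, and that carbonyl carbon bears the isopropyl group. The alkene therefore has one substituent, the acyl group on C7, and C1 has none. The other molecule is peracetic acid, `C[C:8](=[O:4])[O:6][OH:5]`. Its carbon C8 bears a methyl group, a double bond to O4 and a single bond to O6. O6 is linked to O5, and O5 carries the hydrogen H5.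

Now the bookkeeping, atom by atom. O5 is the oxygen that crosses over to the alkene. C1-O5 forms and C7-O5 forms, so O5 ends up joined to both alkene carbons. C1-C7 drops to a single bond. O5 gives up both of its old neighbours: O5-O6 breaks and O5-H5 breaks. H5 stays within the peracid's atoms and finds a new home on the carbonyl oxygen: H5-O4 forms. Three bonds form and two break in the same step. Around C8 the two oxygens swap roles. O6-C8 rises to a double bond, and C8-O4 drops to a single bond.

The right side of the scheme then reads plainly. The first product, `CC(C)C(=O)[C@@H:7]1[CH2:1][O:5]1`, is an epoxide with a three-membered ring of C1, C7 and O5. C7 still carries its hydrogen and the ketone carbonyl, C1 still carries two hydrogens, and C7 is drawn as a stereocentre. The second product, `C[C:8](=[O:6])[OH:4]`, is acetic acid, in which C8 keeps its methyl group, O4 now carries the former H5, and O6 is the carbonyl oxygen. The isopropyl group and the methyl group take no part: none of their bonds changes. The carbonyl oxygen of the ketone is the same on both sides of the scheme as well. In the transition state on this path, the ketone's carbonyl group is s-cis to the reacting C1-C7 double bond.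

Counted from the complex of the two partners, the energies are electronic, at B3LYP-D3(BJ)/def2-SVP in the gas phase; how far a bond has come is measured by the share made of its change in Wiberg bond order from end to end of the path. 20.1 kcal/mol up to the saddle point, -52.9 kcal/mol from end to end of the path. The saddle point has C1-O5 at 1.89 Å (bond order 0.42), C7-O5 at 2.16 Å (bond order 0.28), H5-O4 at 1.58 Å (bond order 0.17), O5-H5 at 1.02 Å (bond order 0.69) and O5-O6 at 1.84 Å (bond order 0.51). At the saddle point the several forming and breaking bonds have come 30% of their way on the mean; its class, 120 steps computed alike, has a median of 28%, with eight of ten from 23% to 32%: this step lies inside that span. Cut in two at their median reaction energy, -52.6 kcal/mol, these steps part so: the more downhill half has its saddle points at a median of 27%, the other half at 29%: in this class the bonds have come less far at the saddle points of the more downhill steps; this step is of the more downhill half. Three classes computed alike, in the order of their median reaction energies, each with that median and with the median of how far the bonds have come at its saddle points: this step's class, 120 steps: -52.6 kcal/mol, 28%; a 1,3-dipolar cycloaddition of a diazo compound to an alkene, 657 steps: -23.3 kcal/mol, 34%; a [1,5]-sigmatropic shift of a silyl group around a cyclopentadiene ring, 152 steps: +1.4 kcal/mol, 51%. Within 5 points of the median of this step's class: there lie eight of ten or more of its steps, and so much a next step of the class has to allow for; less far the more downhill that next step is. At the more reliable ωB97M-V/def2-TZVP the median reaction energy for the 1,3-dipolar cycloaddition of a diazo compound to an alkene would be about -31 kcal/mol in place of -23.3 kcal/mol.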